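Only the drawn structures were open to the forecaster, and the numbers of the calculation stayed out of its sight. The reaction as drawn is `CO[C@H:5]1[CH:4]=[C:9](C[Si](C)(C)C)[C:3]1=O>>CO/[CH:5]=[CH:4]\[C:9](C[Si](C)(C)C)=[C:3]=O`. The reactant holds a four-membered ring with one carbonyl group. In the ring, C3 bears the carbonyl oxygen, C5 bears the methoxy group and one hydrogen, C4 bears one hydrogen, and C9 bears the trimethylsilylmethyl group. C4 and C9 are joined by the double bond of the ring, and C3 and C5 are joined by a single bond. On the product side the ring is gone: C3-C5 breaks, C3-C9 rises to a double bond, C4-C5 rises to a double bond, and C9-C4 drops to a single bond. The methoxy group remains on C5, the trimethylsilylmethyl group remains on C9, and C3 stands in a cumulated chain between C9 and the oxygen atom. In the drawn product the methoxy group and C9 lie on the same side of the C4-C5 double bond.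

As drawn, from left to right, this step is an electrocyclic ring opening of a cyclobutenone to a vinylketene.

The forecaster reasoned that the methoxy group on C5 would act as a strong donor through its oxygen lone pair. It reasoned that such a donor on the breaking carbon should prefer to rotate outward, away from the ketene terminus. The forecaster inferred from the drawn product that the methoxy group had rotated inward. The forecaster judged this sense of rotation to be electronically disfavored, and it expected a barrier raised above that of the parent ring opening. The trimethylsilylmethyl group on C9 was thought to be a weak donor, remote from the breaking bond. That group should lower the barrier only slightly and should leave the cost of the inward rotation in place. For the transition state the forecaster pictured a stretched breaking bond and a new pi system that would be only partly formed. The forecaster reasoned that the inward donor would push the transition state somewhat later and would stretch C3-C5 a little beyond the usual separation. It still judged the geometry to be central overall.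

Energies are given in electronic energy at ωB97M-V/def2-TZVP//B3LYP-D3(BJ)/def2-SVP in the gas phase, unless something else is named, and a barrier is counted from the reactant at its lowest located minimum. The saddle point between the two sides has a single imaginary frequency of 656i cm-1, and the path runs in one stage. Climbing to that saddle point from `CO[C@H]1C=C(C[Si](C)(C)C)C1=O` takes a 38.2 kcal/mol barrier in electronic energy above the reactant at its lowest located minimum at ωB97M-V/def2-TZVP//B3LYP-D3(BJ)/def2-SVP in the gas phase. The blind forecast of 33.0 kcal/mol for the barrier in electronic energy above the reactant at its lowest located minimum at ωB97M-V/def2-TZVP//B3LYP-D3(BJ)/def2-SVP in the gas phase was 5.2 kcal/mol too low. The step as a whole carries a reaction energy in electronic energy between the separate, relaxed molecules of the two sides at ωB97M-V/def2-TZVP//B3LYP-D3(BJ)/def2-SVP in the gas phase that comes to 1.6 kcal/mol.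

Next comes the geometry of the breaking bond. The optimised structures have C3-C5 at 1.56 Å at the reactant end of the path and C3-C5 at 2.13 Å at the transition state. The forecast of 2.18 Å for C3-C5 was 0.05 Å too long, which counts as a hit.

Bond orders are Wiberg bond orders in the IAO basis and charges are IAO charges, at B3LYP-D3(BJ)/def2-SVP. One end of the breaking bond is C3 with a charge of 0.37 e at the reactant end of the path, and the calculation then has C3 with a charge of 0.39 e at the transition state. The other end is C5 with a charge of 0.04 e at the reactant end of the path, and then C5 with a charge of -0.03 e at the transition state. The breaking bond itself has a bond order of 0.39 for C3-C5, and C3-C5 stands at 61% of its change in bond order. The three other changing bonds carry a bond order of 1.30 for C3-C9, a bond order of 1.34 for C4-C5 and a bond order of 1.37 for C9-C4. As to the position of the saddle point along the path, the blind forecast that the transition state would be central does not hold: the transition state is late.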